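The forecaster pictured a linear dipole meeting a small alkyne in this drawing: `Cl[C:8]#[N+:4][N-:5]c1ccccc1.Cl[C:6]#[CH:3]>>Cl[c:8]1[n:4][n:5](-c2ccccc2)[cH:3][c:6]1Cl`. The step drawn here, read from left to right, is a 1,3-dipolar cycloaddition of a nitrile imine to an alkyne. Partner A is `Cl[C:8]#[N+:4][N-:5]c1ccccc1`, which bears N4, N5 and C8, and partner B is `[CH:3]#[C:6]Cl`, which bears C3 and C6.

Let us stay with what the lines on the board tell us before anyone touches an energy. In partner A, C8 carries a chlorine and is joined to N4 by a triple bond as drawn. N4 bears the formal plus charge. N5 bears the formal minus charge and the phenyl ring. In partner B, C6 carries the chlorine, C3 carries the one hydrogen, and a triple bond joins these two carbons. The drawing pairs C8 with C6 and N5 with C3, so C8-C6 forms and N5-C3 forms. The product has a five-membered ring. In it the phenyl ring stays on N5, and the two chlorines stay on C8 and C6.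

Now we follow the forecaster on the height of the barrier. The forecaster reasoned that the chlorine on C6 should activate the alkyne slightly. It thought that sending C8 to C6 would be the less obvious matching of orbital lobes. It concluded that this mismatch should add to the barrier.

Next comes the shape of the saddle. The forecaster judged that closing the ring should release a great deal of energy. It concluded that the saddle should sit early, with both forming bonds still long. The forecaster argued that C8 should have the largest coefficient in the filled orbital of the dipole. It expected C8-C6 to be the shorter of the two forming bonds at the saddle. It reasoned that the phenyl ring on N5 and weaker overlap at that end should keep N5-C3 the longer one.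

With that on the board, we turn to the calculation. The saddle point carries a single imaginary frequency of 306i cm-1. C8-C6 makes up 76% of the stretching of the two forming bonds in the imaginary mode, and N5-C3 makes up 24% of the stretching of the two forming bonds in the imaginary mode.

How long are the two forming bonds at this point? The optimised structure has a C8-C6 distance of 2.37 Å at the transition state. The forecast of 2.25 Å for C8-C6 turned out 0.12 Å too short, which counts as a hit. Across the ring we read an N5-C3 distance of 2.53 Å, and the forecast of 2.45 Å for N5-C3 turned out 0.08 Å too short, which counts as a hit. For scale, we write beside them a C8-C6 distance of 1.42 Å at the product end of the path and an N5-C3 distance of 1.37 Å.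

How far has each bond come? We need a measure for that question, and here the bond orders are of Wiberg's kind, in the IAO basis and the charges are IAO charges, at B3LYP-D3(BJ)/def2-SVP. The saddle has a C8-C6 bond order of 0.19 at the transition state and an N5-C3 bond order of 0.14. The bond order of C8-C6 at the transition state, 0.19, and that of N5-C3, 0.14, are about the same. Along the rest of the ring we read an N4-N5 bond order of 1.44 at the transition state, a C8-N4 bond order of 2.01 and a C6-C3 bond order of 2.63. C8-C6 has made 15% of its change in bond order, and N5-C3 has made 12% of its change in bond order. The two forming bonds have made 13% of their change in bond order on average. The blind forecast that the transition state would be early holds: the transition state is early. At the transition state, C8-C6 and N5-C3 are about equally far along.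

We come to energies now, and we fix the convention on the board: unless something else is named, barriers are counted from the separated molecules and given in electronic energy, in the gas phase, at ωB97M-V/def2-TZVP//B3LYP-D3(BJ)/def2-SVP. What do the frontier orbitals of the separate partners look like? On the left we write the HOMO of partner A at -6.1 eV at B3LYP-D3(BJ)/def2-SVP and the LUMO of partner A at -2.4 eV at B3LYP-D3(BJ)/def2-SVP. On the right go the HOMO of partner B at -7.5 eV at B3LYP-D3(BJ)/def2-SVP and the LUMO of partner B at 0.9 eV at B3LYP-D3(BJ)/def2-SVP. The gap from the HOMO of partner A to the LUMO of partner B at B3LYP-D3(BJ)/def2-SVP, 7.1 eV, is larger than the gap from the HOMO of partner B to the LUMO of partner A at B3LYP-D3(BJ)/def2-SVP, 5.1 eV. Has any charge moved by the saddle? Partner A has given up 0.04 e of charge at the transition state, and partner B has taken up 0.04 e of charge at the transition state.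

What does it cost to bring the two partners into this shape? The electronic distortion energy of partner B at B3LYP-D3(BJ)/def2-SVP in the gas phase, 5.1 kcal/mol, is smaller than that of partner A, 6.9 kcal/mol. The 6.9 kcal/mol of electronic energy to distort partner A, the 5.1 kcal/mol of electronic energy to distort partner B and the electronic interaction energy of -9.0 kcal/mol between them add up to the barrier of 3.0 kcal/mol in electronic energy above the separated molecules at B3LYP-D3(BJ)/def2-SVP in the gas phase. Over the whole step, the calculation gives a reaction energy of -120.5 kcal/mol at ωB97M-V/def2-TZVP//B3LYP-D3(BJ)/def2-SVP in the gas phase, in electronic energy, between the separate, relaxed molecules of the two sides.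

How high is the climb, then? With the saddle point and the minima on both sides kept as optimised at B3LYP-D3(BJ)/def2-SVP, the barrier in electronic energy above the separated molecules in the gas phase comes to 3.0 kcal/mol at B3LYP-D3(BJ)/def2-SVP, 4.7 kcal/mol at M06-2X/6-31G(d), 2.8 kcal/mol at PBE0-D3(BJ)/def2-SVP, 8.5 kcal/mol at ωB97X-D/def2-TZVP and 6.6 kcal/mol at ωB97M-V/def2-TZVP. The blind forecast of 13.0 kcal/mol for the barrier in electronic energy above the separated molecules at ωB97M-V/def2-TZVP//B3LYP-D3(BJ)/def2-SVP in the gas phase turned out 6.4 kcal/mol too high.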